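`COC(=O)[C:3]1=[C:7](C(=O)OC)[C:1](=[O:6])[C:4](=[O:9])[O:8]1`

Start with the drawing, where a methoxycarbonyl group sits on each of C3 and C7: `COC(=O)[C:3]1=[C:7](C(=O)OC)[C:1](=[O:6])[C:4](=[O:9])[O:8]1>>COC(=O)[C:3]([C:7](C(=O)OC)=[C:1]=[O:6])=[O:8].[C-:4]#[O+:9]`. As drawn, from left to right, this step is a loss of carbon monoxide from a furan-2,3-dione to an alpha-oxoketene.

The reactant is a five-membered ring built from C3, C7, C1, C4 and O8, with O8 as its one ring oxygen. C3 and C7 are joined by the ring's carbon-carbon double bond. C1 is a ketone carbon bearing O6, bonded to C7 on one side and to C4 on the other. C4 is a second carbonyl carbon, bearing O9 and bonded to the ring oxygen O8. The two carbonyl carbons are direct neighbours, and C3 is the ring carbon on the other side of O8.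

Two bonds break, O8-C4 and C4-C1, and both belong to C4, which leaves with O9 as carbon monoxide. C4-O9 is drawn double in the reactant and triple in carbon monoxide, where C4 carries the negative formal charge and O9 the positive one. The other product is an open chain. O8-C3 rises to a double bond, and C3 becomes a ketone carbon attached to its ester group. C7-C3 drops to a single bond. C1-C7 rises to a double bond, and C7, C1 and O6 make up the ketene unit.

Every barrier is taken from the reactant at its lowest located minimum; the barriers told here are electronic energies, all at B3LYP-D3(BJ)/def2-SVP; every structure stays as optimised in the gas phase; a solvent model changes the energy alone. The barrier of this step is 22.8 kcal/mol in the gas phase, 24.0 kcal/mol in a conductor-like polarizable continuum model of toluene: a change of +1.2 kcal/mol. Looking at all 368 counted steps of this class, the shift of the barrier has +1.7 kcal/mol as its median and +0.9 kcal/mol to +2.0 kcal/mol as the span of eight in ten; this step belongs to those counted and lies within that span. For a further step that belongs to this class, to get the barrier in the conductor-like model of toluene, add 1.7 kcal/mol to the one in the gas phase, plus or minus 0.8 kcal/mol, the farthest that the span runs from its median; what the margin covers is the shift's spread among the counted steps, not a model's error. On the present step 22.8 kcal/mol plus 1.7 kcal/mol comes out at 24.5 kcal/mol, beside 24.0 kcal/mol computed in the conductor-like model of toluene; the two lie 0.5 kcal/mol apart, inside the margin; with nothing added the gap would be 1.2 kcal/mol.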